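Which atoms change partners in this step, and what does each side of it look like?

Let us go through it slowly, beginning with the groups on the reacting atoms in the drawing: `CS[C:7]([O:1][CH2:3][C:6](C(=O)N(C)C)=[CH2:8])=[S:4]>>CS[C:7](=[O:1])[S:4][CH2:8][C:6](C(=O)N(C)C)=[CH2:3]`. C7 bears a methylthio group, and C6 bears a dimethylamide group through that group's carbonyl carbon. C3 and C8 are methylene carbons, each with two hydrogens. The step drawn here, read from left to right, is a [3,3] rearrangement of an O-allylic thiono compound to the S-allylic thiolo compound, drawn as one step.

On the left stands a thiocarbonyl compound: C7 holds S4 by a double bond and O1 by a single bond, and O1 carries the three-carbon unit at its C3 end, with the alkene at C6 and C8. On the right stands a carbonyl compound: C7 holds O1 by a double bond and S4 by a single bond, and S4 carries the three-carbon unit at its C8 end, with the alkene at C3 and C6. The new bond is S4-C8, which forms between the sulfur and a methylene end. O1-C3 breaks. Around these two, C7-O1 rises to a double bond, S4-C7 drops to a single bond, C3-C6 rises to a double bond and C6-C8 drops to a single bond.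

The energies are electronic, in the gas phase; only the level of the energy changes: the geometries are those of B3LYP-D3(BJ)/def2-SVP; reaction energies are differences between the reactant and the product, each at its lowest located minimum. This step's reaction energy reads -18.0 kcal/mol at B3LYP-D3(BJ)/def2-SVP and -19.6 kcal/mol at ωB97M-V/def2-TZVP; that is a shift of -1.6 kcal/mol. For this class (344 counted steps), shifts run from -1.9 kcal/mol to -0.8 kcal/mol in eight cases of ten, with a median of -1.3 kcal/mol; this step is among those counted and lies inside that span. Given a further step of the class, its reaction energy at B3LYP-D3(BJ)/def2-SVP less 1.3 kcal/mol stands for the one at ωB97M-V/def2-TZVP, with a margin of 0.6 kcal/mol, as far as that span reaches from the median; the margin is on the shift between the two levels alone, not on how accurate either level is. On this step: -18.0 kcal/mol less 1.3 kcal/mol gives -19.3 kcal/mol, where ωB97M-V/def2-TZVP gives -19.6 kcal/mol; 0.3 kcal/mol apart, inside the margin.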